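Problem: for `C[N:4]1[CH2:1]C(O)[CH2:8]1>>C[N+:4]1=[CH:8]C(O)[CH-:1]1.[H][H]`, at B3LYP/def2-SVP on geometries from B3LYP-D3(BJ)/def2-SVP, gas phase, what is the barrier in electronic energy, counted from the minimum at the reactant end of the path? And what is the length of each forming or breaking bond at the transition state?

Solution notes. Read the structures. The reactant `C[N:4]1[CH2:1]C(O)[CH2:8]1` is a four-membered ring in which N4 is joined to both C1 and C8. C1 carries H1 and C8 carries H8. In the products the two hydrogens leave as `[H][H]`, so C1-H1 breaks, C8-H8 breaks and H1-H8 forms. The reacting atoms H1, C1, N4, C8 and H8 close a ring of five atoms.

Do the two breaking bonds go in one event or in sequence? At this level the path runs in one stage, and along the path C8-H8 and C1-H1 change together. Where along the way does the saddle point sit? The calculation gives a mean progress of 73% over the three forming and breaking bonds (by Wiberg bond order) at the transition state, and this is a late transition state. What happens to the hydrogens' charge? The calculation gives an IAO charge of 0.10 e on H1 at the reactant end of the path and an IAO charge of -0.05 e on H1 at the transition state. What is left at the far end? This level gives a reaction energy of 70.8 kcal/mol in electronic energy between the minima at the two ends of the path at B3LYP/def2-SVP//B3LYP-D3(BJ)/def2-SVP in the gas phase.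

To sum up, the barrier is 82.4 kcal/mol in electronic energy, counted from the reactant, at B3LYP/def2-SVP in the gas phase. At the saddle point H1-H8 is 0.89 Å, C1-H1 is 1.84 Å and C8-H8 is 1.83 Å.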